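I begin at the reactant end of the path, where every bond stands as drawn on the left. The step is `[CH:4]#[N+:1][CH2-:8].C/[CH:5]=[CH:9]\C1CCC1>>C[C@H:5]1[CH2:8][N:1]=[CH:4][C@H:9]1C1CCC1`. The step drawn here, read from left to right, is a 1,3-dipolar cycloaddition of a nitrile ylide to an alkene.

I read the left partner atom by atom. C4 carries one hydrogen and is triple-bonded to N1. N1 bears the positive charge. C8 is a methylene end and bears the negative charge. Now the right partner. C5 and C9 share the double bond. C5 carries a methyl group. C9 carries the cyclobutyl group, a ring of four carbons. That ring stays intact in the drawing.

Now I match the ends. C4 goes to C9, the carbon with the ring. C8 goes to C5, the carbon with the methyl group. So C4-C9 forms, and C8-C5 forms. C9-C5 drops to a single bond, and C4-N1 drops from a triple to a double bond. Two bonds form in this step, and no drawn bond breaks. The drawn product has a five-membered ring with one nitrogen in it. N1 sits in that new ring between C4 and C8. The connections are settled for me.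

Next I want numbers along the path, so I fix my terms. For the energies, unless the sentence names something else, read every energy as electronic energy at B3LYP-D3(BJ)/def2-SVP in the gas phase and every barrier as measured from the complex of the two partners. For the bonds, bond orders are Wiberg bond orders in the IAO basis.

I put my eye on C4-C9 and C8-C5. 25% into the stretch of the path in which the bonds change, the electronic energy at B3LYP-D3(BJ)/def2-SVP in the gas phase stands at 9.6 kcal/mol above the complex of the two partners; C4-C9 is 2.52 Å long (bond order 0.16), C8-C5 is 2.55 Å long (0.16).

Where does the transition state lie? The transition state is reached at 34% of the stretch of the path in which the bonds change.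

How high is that transition state? The calculation gives a barrier that comes to 10.4 kcal/mol in electronic energy above the complex of the two partners at B3LYP-D3(BJ)/def2-SVP in the gas phase. Beside it stands a barrier that comes to 11.8 kcal/mol in electronic energy above the complex of the two partners at ωB97M-V/def2-TZVP//B3LYP-D3(BJ)/def2-SVP in the gas phase.

How far have the bond changes come at that point? Judged by how far the bond changes have come at the transition state, 25% on average (under 40% early, over 60% late), the transition state is early; the per cent of the stretch says where it lies on the way, which is another measure.

Which of C8-C5 and C4-C9 has come further there? C8-C5 and C4-C9 are about equally far along at the transition state.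

And over the whole stretch, do C8-C5 and C4-C9 change together or one after the other? Along the path C8-C5 and C4-C9 change together. Along the path the bonds change in one stage.

Which point of the stretch marks the middle of each bond's change? C4-C9 has made half of its change by 53% of the stretch of the path in which the bonds change, and C8-C5 has made half of its change by 50% of that stretch.

I stay with C4-C9 and C8-C5 and move on along the path. 74% into the stretch of the path in which the bonds change, the electronic energy at B3LYP-D3(BJ)/def2-SVP in the gas phase stands at 17.8 kcal/mol below the complex of the two partners; C4-C9 is 1.98 Å long (bond order 0.76), C8-C5 is 1.97 Å long (0.80).

The point at 74% of that stretch is not the path's end: its energy stands 46.9 kcal/mol above the minimum at the product end of the path. The calculation finds a -64.7 kcal/mol reaction energy in electronic energy between the minima at the two ends of the path at B3LYP-D3(BJ)/def2-SVP in the gas phase. With the geometries unchanged, a better level, ωB97M-V/def2-TZVP, gives this step a reaction energy of -72.5 kcal/mol.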